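The bonds to break in `C[C:3]1=[C:4](F)[N:5](C)[C:8](=[O:7])[C:6]1=O>>C[C:3](/[C:4](F)=[N:5]/C)=[C:6]=O.[C-:8]#[O+:7]` are N5-C8 and C8-C6. The step drawn here, read from left to right, is a loss of carbon monoxide from a pyrrole-2,3-dione to an imidoylketene.

The reactant is a five-membered ring of C3, C4, N5, C8 and C6. C6 and C8 are neighbouring carbonyl carbons: C6 bears an unlabelled oxygen and C8 bears O7. C3 and C4 share the ring's carbon-carbon double bond. C3 carries a methyl group, C4 a fluorine atom, and the ring nitrogen N5 a methyl group. C8 stands between N5 and C6, and both bonds that break end at this one carbon. The two breaks open the ring and release C8 with O7 as a separate molecule, carbon monoxide, drawn with a triple bond between C8 and O7, a formal negative charge on C8 and a formal positive charge on O7. The other product is an open chain. In it, C3-C4 drops to a single bond, N5-C4 rises to a double bond, and C6-C3 rises to a double bond. C6 is then double-bonded to both C3 and its oxygen, which makes up the ketene unit. No new bond joins two atoms that are unbonded in the reactant.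

The comparison is of electronic energies in the gas phase; reaction energies are differences between the separate, relaxed molecules of the two sides; the geometries come from B3LYP-D3(BJ)/def2-SVP and stay the same at both levels. At B3LYP/def2-SVP this step's reaction energy is 28.5 kcal/mol; at B3LYP-D3(BJ)/def2-SVP it is 32.4 kcal/mol: the reaction energy shifts by +3.9 kcal/mol. For this class (226 counted steps), the shift has a median of +3.9 kcal/mol, eight of ten from +3.4 kcal/mol to +4.2 kcal/mol; among those counted, this step lies inside that span. For a further step in this class, the reaction energy at B3LYP-D3(BJ)/def2-SVP is estimated as the one at B3LYP/def2-SVP plus 3.9 kcal/mol, with a margin of 0.5 kcal/mol, that span's farthest reach from its median; that margin is on the change of level alone. On this step 28.5 kcal/mol plus 3.9 kcal/mol gives 32.4 kcal/mol, which is the value computed at B3LYP-D3(BJ)/def2-SVP to the tenth. With the geometries unchanged, a better level, ωB97M-V/def2-TZVP, gives this step a reaction energy of +22.8 kcal/mol.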